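Here is today's step, so read it with me: `C[C:6](C)=[CH:1]C1CC1.C[C:5](=[O:9])[O:4][OH:7]>>C[C:6]1(C)[C@@H:1](C2CC2)[O:7]1.C[C:5]([OH:9])=[O:4]`. What strikes you when you see those structures? The forecaster reasoned that two methyl groups on C6 and a cyclopropyl group on C1 should make the double bond electron rich. The step drawn here, read from left to right, is an epoxidation of an alkene by a peracid (the Prilezhaev reaction). Partner A is `C[C:6](C)=[CH:1]C1CC1`, which bears C1 and C6, and partner B is `C[C:5](=[O:9])[O:4][OH:7]`, which bears H7, O4, C5, O7 and O9.

Now read the drawing from left to right. In the product O7 is bonded to both C1 and C6. H7 has moved from O7 to O9, and the O7-O4 bond is lost. C6-C1 drops to a single bond, O4-C5 rises to a double bond, and C5-O9 drops to a single bond.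

What does the forecaster make of the double bond? The forecaster argued that those groups should raise the highest occupied orbital of partner A and make the barrier low. The forecaster reasoned that two strong carbon-oxygen bonds in place of a weak oxygen-oxygen bond should make the step exothermic. The forecaster concluded that a low barrier and an exothermic step should place the transition state early.

Where should O7 stand on its way in? The forecaster reasoned that the more substituted C6 should better carry the partial positive charge. The forecaster inferred that O7 should sit closer to C1 and farther from C6. And the proton? The forecaster assumed that H7 would already be in contact with O9 in the complex of the two partners. H7 would then be only partway across at the transition state.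

Now turn to the calculated structure. How close has O7 come to C1? The optimised saddle point has C1-O7 at 2.19 Å at the transition state. The forecast of 2.05 Å for C1-O7 is 0.14 Å shorter than the calculated value and counts as a hit. And on the other side of the oxygen? C1-O7 at the transition state, 2.19 Å, is longer than C6-O7, 2.07 Å. The forecast that O7 would sit closer to C1 than to C6 does not hold.

Where is the proton in that same structure? You find H7-O9 at 1.65 Å at the transition state. The forecast of 1.60 Å for H7-O9 is 0.05 Å shorter than the calculated value and counts as a hit. The bond that H7 has to leave shows O7-H7 at 0.99 Å at the reactant end of the path and O7-H7 at 1.01 Å at the transition state. The peroxide link shows O7-O4 at 1.43 Å at the reactant end of the path and O7-O4 at 1.82 Å at the transition state.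

How far has each bond come? Bond orders are Wiberg bond orders in the IAO basis and charges are IAO charges, at B3LYP-D3(BJ)/def2-SVP. On the ring side, C6-O7 stands at 30% of its change in bond order at the transition state, and C1-O7 stands at 26% of its change in bond order. O7-O4 stands at 46% of its change in bond order. For the proton, H7-O9 stands at 14% of its change in bond order, and O7-H7 stands at 8% of its change in bond order. On average the several forming and breaking bonds stand at 25% of their change in bond order. The blind forecast that the transition state would be early holds: this is an early transition state. Along the path the bonds change in one stage.

What about the electrons? The gap from the HOMO of partner A to the LUMO of partner B at B3LYP-D3(BJ)/def2-SVP, 5.6 eV, is smaller than the gap from the HOMO of partner B to the LUMO of partner A at B3LYP-D3(BJ)/def2-SVP, 8.4 eV. Partner A has given up 0.36 e of charge at the transition state, and partner B has taken up 0.36 e of charge at the transition state.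

Now the energies. Unless the sentence names something else, read every energy as electronic energy at ωB97M-V/def2-TZVP on geometries from B3LYP-D3(BJ)/def2-SVP in the gas phase and every barrier as measured from the complex of the two partners. Over the whole step the calculation gives a reaction energy of -57.5 kcal/mol at ωB97M-V/def2-TZVP//B3LYP-D3(BJ)/def2-SVP in the gas phase, in electronic energy, between the minima at the two ends of the path. What does it cost to bring each partner into its saddle-point shape? The electronic distortion energy of partner B at B3LYP-D3(BJ)/def2-SVP in the gas phase, 25.3 kcal/mol, is larger than that of partner A, 1.7 kcal/mol. Against that cost stands an electronic interaction energy of -19.4 kcal/mol between the two distorted partners at the transition state at B3LYP-D3(BJ)/def2-SVP in the gas phase.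

How high is the climb, then? The step has a 24.4 kcal/mol barrier at ωB97M-V/def2-TZVP//B3LYP-D3(BJ)/def2-SVP in the gas phase, in electronic energy, above the complex of the two partners. The blind forecast of 11.0 kcal/mol for the barrier in electronic energy above the complex of the two partners at ωB97M-V/def2-TZVP//B3LYP-D3(BJ)/def2-SVP in the gas phase lies 13.4 kcal/mol under the calculated value.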